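`CC[C@@:8]1(c2ccccc2Cl)[CH2:5][C:2](=O)[O:1]1>>CC[C:8](c1ccccc1Cl)=[O:1].O=[C:2]=[CH2:5]`

`CC[C@@:8]1(c2ccccc2OC)[CH2:5][C:2](=O)[O:1]1>>CC[C:8](c1ccccc1OC)=[O:1].O=[C:2]=[CH2:5]`

The two reactions drawn here belong to one class: read from left to right, each is a [2+2] cycloreversion of a beta-lactone to a ketene and a carbonyl compound.

Same in both: a four-membered lactone ring with an ethyl group and a substituted phenyl ring on one ring carbon. Going round that ring in either molecule: O1, C2, C5, C8, then back to O1. C2 is the carbonyl carbon with its oxygen outside the ring, C5 is a methylene, and C8 is the quaternary carbon bearing the ethyl group and the aryl group. Two bonds break, C5-C8 and O1-C2, and none forms as drawn. C5-C2 rises to a double bond, and C8-O1 rises to a double bond.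

The one change: C8 carries a 2-chlorophenyl group in the 2-chlorophenyl member and a 2-methoxyphenyl group in the 2-methoxyphenyl member. The varied group sits directly on C8, an atom of both the breaking C5-C8 bond and the new double bond to O1. Within that group, the difference is a chlorine atom in the one and a methoxy group in the other, on the ring carbon next to the one bonded to C8. That ring carbon is two bonds from C8.

Each reaction gives two molecules. C2 and C5 end up in ketene, the same product in both, with C2 still holding its carbonyl oxygen. C8 and O1 end up in an ethyl ketone: 2-chlorophenyl ethyl ketone from the 2-chlorophenyl member, 2-methoxyphenyl ethyl ketone from the 2-methoxyphenyl member.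

Two barriers that lie 1.0 kcal/mol or less apart count as too close to call; the level B3LYP-D3(BJ)/def2-SVP and the gas phase hold for every barrier here; one set of geometries, from B3LYP-D3(BJ)/def2-SVP, serves both kinds of energy, and the harmonic frequencies come from there too; either member's barrier starts from the reactant at its lowest located minimum; the free energies are for 298.15 K, each molecule taken as an ideal gas at 1 atm.

The barriers in electronic energy are 51.0 kcal/mol for the 2-chlorophenyl member and 48.5 kcal/mol for the 2-methoxyphenyl member: the 2-methoxyphenyl member has the lower one, by 2.5 kcal/mol.

In free energy one finds a barrier of 47.4 kcal/mol for the 2-chlorophenyl member and of 46.0 kcal/mol for the 2-methoxyphenyl member; the gap is 1.4 kcal/mol, and the lower barrier is the 2-methoxyphenyl member's.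

With the change of the kind of energy the 2-chlorophenyl member's barrier moves by -3.6 kcal/mol and the 2-methoxyphenyl member's by -2.5 kcal/mol; the 2-methoxyphenyl member's barrier less the 2-chlorophenyl member's makes a gap of -2.5 kcal/mol before the change and of -1.4 kcal/mol after, a move of 1.1 kcal/mol.

For the 170 pairs counted in this class, which 138 reactions make up, a gap moves by 0.5 kcal/mol in the median where a barrier moves by 3.4 kcal/mol (sizes alone), and by 0.8 kcal/mol or less in eight pairs of ten; the order that is called in electronic energy, in 129 pairs, stands in free energy in 115, is turned round in none and is too close to call in 14; the count holds this pair too.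

With a further pair of the class in view, carry the gap over from electronic energy to free energy unchanged and allow 0.8 kcal/mol, which covers eight cases of ten; a barrier by itself moves by 3.4 kcal/mol in the median, at least twice as far as a gap (0.5 kcal/mol); none of these numbers says how accurate the harmonic treatment is.

This pair's gap moves by 1.1 kcal/mol, beyond the 0.8 kcal/mol that eight of ten keep; the 2-methoxyphenyl member has the lower barrier in electronic energy and in free energy alike: the order holds.

How often such an estimate holds was counted on some computed cases of the class; for further cases it may hold less often.

On the same geometries the more reliable ωB97M-V/def2-TZVP gives electronic barriers of 57.3 kcal/mol for the 2-chlorophenyl member and 56.2 kcal/mol for the 2-methoxyphenyl member. In free energy, by the same corrections as above, they become 53.7 kcal/mol for the 2-chlorophenyl member and 53.7 kcal/mol for the 2-methoxyphenyl member, so there the two barriers are too close to rank.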